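`CO[C:6]1=[N:7][C@H:8](C2OCCO2)[CH2:3]1>>CO[C:6](/[N:7]=[CH:8]/C1OCCO1)=[CH2:3]`

`CCO[C@H:8]1[CH2:3][C:6](OC)=[N:7]1>>CCO/[CH:8]=[N:7]/[C:6](OC)=[CH2:3]`

The two reactions drawn here belong to one class: read from left to right, each is a four-electron ring opening of a 1-azetine.

The 1,3-dioxolan-2-yl member and the ethoxy member start from the same four-membered ring of C3, C6, N7 and C8, with a double bond between C6 and N7. In both reactants, C6 carries a methoxy group, C3 is a methylene carbon, and C8 bears one hydrogen and the group that varies. The drawn change is common to both members: C3-C8 breaks and the ring opens, while no new bond joins two atoms that were unconnected. C3-C6 rises to a double bond, N7-C8 rises to a double bond, and C6-N7 drops to a single bond. The one group that is changed sits directly on C8, an atom of the bond that breaks. In the 1,3-dioxolan-2-yl member, that group is a five-membered ring with two oxygens, joined to C8 through the ring carbon between them. In the ethoxy member, it is an ethyl chain joined to C8 through oxygen. Each product is an open chain: a methylene end at C3, double-bonded to C6, which still carries the methoxy group; then N7, double-bonded to C8, which still carries its hydrogen and the varied group.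

Both members' barriers are counted from the reactant at its lowest located minimum; all barriers here are electronic energies in the gas phase; the energies at both levels rest on the geometries optimised at B3LYP-D3(BJ)/def2-SVP; gaps of 1.0 kcal/mol or less are left uncalled. The 1,3-dioxolan-2-yl member comes to a barrier of 38.1 kcal/mol at B3LYP-D3(BJ)/def2-SVP, the ethoxy member to one of 23.3 kcal/mol; the gap is 14.8 kcal/mol, and the lower barrier is the ethoxy member's. At B3LYP-D3(BJ)/def2-TZVP, the 1,3-dioxolan-2-yl member has a barrier of 36.0 kcal/mol and the ethoxy member one of 23.4 kcal/mol; the ethoxy member's is the lower by 12.6 kcal/mol. The barriers move by -2.1 kcal/mol for the 1,3-dioxolan-2-yl member and by +0.1 kcal/mol for the ethoxy member between B3LYP-D3(BJ)/def2-SVP and B3LYP-D3(BJ)/def2-TZVP; the gap between the two, counted as the ethoxy member's barrier less the 1,3-dioxolan-2-yl member's, changes from -14.8 kcal/mol to -12.6 kcal/mol, by 2.2 kcal/mol. Over 399 counted pairs, made of 336 reactions of this class, by size, the median move is 1.3 kcal/mol for a barrier and 0.3 kcal/mol for a gap, and eight gaps of ten move by 1.0 kcal/mol or less; among the 266 pairs with a called gap at B3LYP-D3(BJ)/def2-SVP the order is the same at B3LYP-D3(BJ)/def2-TZVP for 243, the other way round for none and too close to call for 23; this pair is among those counted. Where a further pair of the class comes in, take the gap at B3LYP-D3(BJ)/def2-SVP as the estimate of the gap at B3LYP-D3(BJ)/def2-TZVP, usually to within 1.0 kcal/mol; the barriers themselves move at least twice as far: 1.3 kcal/mol in the median against 0.3 kcal/mol; these numbers leave aside how near either level comes to the truth. This pair's own move of the gap, 2.2 kcal/mol, lies beyond the 1.0 kcal/mol that covers eight cases of ten; the ethoxy member has the lower barrier at B3LYP-D3(BJ)/def2-SVP and at B3LYP-D3(BJ)/def2-TZVP alike: the order holds.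

How often such an estimate holds was counted on some computed cases of the class; for further cases it may hold less often.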